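A: The bonds to make and break come off the drawing, `COc1ccccc1[CH2:2][CH2:5][S@@:7](C)=[O:4]>>COc1ccccc1[CH:2]=[CH2:5].C[S:7][OH:4]`: H2-O4 forms, H2-C2 breaks and C5-S7 breaks. C2-C5 rises to a double bond in the same step. C2 carries the benzene ring with its methoxy group, C5 carries S7, and S7 carries a methyl group and O4. The step drawn here, read from left to right, is a sulfoxide syn elimination.

B: So H2 has to travel from carbon to oxygen. How high is the saddle point of this step? And how many different numbers can fairly be called its barrier?

A: For a start, unless something else is named, an energy here is an electronic energy at ωB97M-V/def2-TZVP on geometries from B3LYP-D3(BJ)/def2-SVP in the gas phase, and a barrier is counted from the reactant at its lowest located minimum. On that footing the step has a barrier in electronic energy above the reactant at its lowest located minimum at ωB97M-V/def2-TZVP//B3LYP-D3(BJ)/def2-SVP in the gas phase that comes to 36.6 kcal/mol.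

B: That is the bare electronic energy. What comes once the vibrations enter, beginning with the zero-point term?

A: The next kind gives a barrier in electronic energy with zero-point energy above the reactant at its lowest located minimum at ωB97M-V/def2-TZVP//B3LYP-D3(BJ)/def2-SVP in the gas phase that comes to 32.5 kcal/mol. Enthalpy brings a barrier in enthalpy above the reactant at its lowest located minimum at ωB97M-V/def2-TZVP//B3LYP-D3(BJ)/def2-SVP in the gas phase that comes to 32.5 kcal/mol.

B: And free energy?

A: The harmonic treatment gives a barrier in free energy (harmonic, 1 atm) above the reactant at its lowest located minimum at ωB97M-V/def2-TZVP//B3LYP-D3(BJ)/def2-SVP in the gas phase that comes to 32.2 kcal/mol.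

B: What does the treatment of low modes do differently?

A: Under Grimme's treatment, each vibration's entropy lies between that of a harmonic oscillator and that of a free rotor, the softer the vibration the closer to the rotor, while zero-point energy and enthalpy stay harmonic. With it the step has a barrier in free energy (low modes after Grimme, 1 atm) above the reactant at its lowest located minimum at ωB97M-V/def2-TZVP//B3LYP-D3(BJ)/def2-SVP in the gas phase that comes to 32.3 kcal/mol.

B: Then the standard state.

A: The harmonic treatment now gives a barrier in free energy (harmonic, 1 M) above the reactant at its lowest located minimum at ωB97M-V/def2-TZVP//B3LYP-D3(BJ)/def2-SVP in the gas phase that comes to 32.2 kcal/mol. Grimme's treatment gives a barrier in free energy (low modes after Grimme, 1 M) above the reactant at its lowest located minimum at ωB97M-V/def2-TZVP//B3LYP-D3(BJ)/def2-SVP in the gas phase that comes to 32.3 kcal/mol.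

B: Keep the geometries and swap the method. What then?

A: With the saddle point and the minima on both sides kept as optimised at B3LYP-D3(BJ)/def2-SVP, the barrier in electronic energy above the reactant at its lowest located minimum in the gas phase comes to 25.2 kcal/mol at B3LYP-D3(BJ)/def2-SVP, 28.3 kcal/mol at B3LYP/6-31G(d), 32.7 kcal/mol at PBE0-D3(BJ)/def2-TZVP, 36.3 kcal/mol at ωB97X-D/def2-TZVP and 36.6 kcal/mol at ωB97M-V/def2-TZVP.

B: Measured against the method that made the geometries, what does each change amount to?

A: Take them in turn. In electronic energy in the gas phase, the change from B3LYP-D3(BJ)/def2-SVP to B3LYP/6-31G(d)//B3LYP-D3(BJ)/def2-SVP raises the barrier, counted from the reactant at its lowest located minimum, by 3.1 kcal/mol.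

B: Next?

A: In electronic energy in the gas phase, the change from B3LYP-D3(BJ)/def2-SVP to PBE0-D3(BJ)/def2-TZVP//B3LYP-D3(BJ)/def2-SVP raises the barrier, counted from the reactant at its lowest located minimum, by 7.5 kcal/mol.

B: And the last one?

A: In electronic energy in the gas phase, the change from B3LYP-D3(BJ)/def2-SVP to ωB97X-D/def2-TZVP//B3LYP-D3(BJ)/def2-SVP raises the barrier, counted from the reactant at its lowest located minimum, by 11.1 kcal/mol.

B: Where does the step lead?

A: The path has a reaction energy of 6.9 kcal/mol in electronic energy between the minima at the two ends of the path at ωB97M-V/def2-TZVP//B3LYP-D3(BJ)/def2-SVP in the gas phase. It also has a reaction energy of -3.8 kcal/mol in electronic energy between the minima at the two ends of the path at B3LYP-D3(BJ)/def2-SVP in the gas phase.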